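Note to self, reading the drawing `[CH2:2]=[O+:4][O-:6].CC(C)O[CH:1]=[CH2:7]>>CC(C)O[C@@H:1]1[CH2:2][O:4][O:6][CH2:7]1`: C1 carries an isopropoxy group through its ether oxygen, C7 is a plain methylene end, and C2, on the other molecule, is a methylene end as well. The step drawn here, read from left to right, is a 1,3-dipolar cycloaddition of a carbonyl oxide to an alkene. On the left stand two molecules. `[CH2:2]=[O+:4][O-:6]` is the carbonyl oxide: a chain C2, O4, O6, with C2-O4 drawn double, a formal plus on O4 and a formal minus on O6. `[CH2:7]=[CH:1]OC(C)C` is the alkene, C1-C7 being its double bond. On the right stands one molecule, `CC(C)O[CH:1]1[CH2:2][O:4][O:6][CH2:7]1`, a five-membered ring running C1, C2, O4, O6, C7, with both formal charges gone. New there are C2-C1 and O6-C7. C2-O4 drops to a single bond, and C1-C7 drops to a single bond. C1 is drawn with a stereo mark only because the labels tell its two identical ring branches apart, and it is the one ring atom with a substituent. The geometries come from B3LYP-D3(BJ)/def2-SVP and stay the same at both levels; electronic energies in the gas phase are used throughout; reaction energies are differences between the separate, relaxed molecules of the two sides. The reaction energy of this step is -62.4 kcal/mol at B3LYP-D3(BJ)/def2-SVP, -56.3 kcal/mol at B3LYP-D3(BJ)/def2-TZVP, a shift of +6.1 kcal/mol. Over 241 counted steps of this class, shifts run from +6.5 kcal/mol to +8.1 kcal/mol in eight cases of ten, with a median of +7.1 kcal/mol; this step is among those counted and lies under that span. For a further step in this class, its reaction energy at B3LYP-D3(BJ)/def2-SVP plus 7.1 kcal/mol stands for the one at B3LYP-D3(BJ)/def2-TZVP, give or take 1.0 kcal/mol, that span's farthest reach from its median; the margin is on the shift between the two levels alone, not on how accurate either level is. For this step the rule yields -62.4 kcal/mol plus 7.1 kcal/mol, that is -55.3 kcal/mol, against -56.3 kcal/mol at B3LYP-D3(BJ)/def2-TZVP, 1.0 kcal/mol away, inside the margin; a step beyond the span's end nearer the median can still lie inside the margin, which is the span's longer side. With the geometries unchanged, a better level, ωB97M-V/def2-TZVP, gives this step a reaction energy of -66.4 kcal/mol.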